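Which bonds have to be made and broken, by their atom labels? Read them off this reaction: `[H]/[N:2]=[CH:5]/[CH:1]=[CH:3]/O.C=[CH:4]C>>C=[C:4](C)[CH:3](O)/[CH:1]=[CH:5]\[NH2:2]`. This step is classed by the bonds that change in it: a carbon-carbon bond forms, a hydrogen-nitrogen bond forms, a carbon-hydrogen bond breaks, a carbon-carbon single bond becomes a double bond, a carbon-carbon double bond becomes a single bond and a carbon-nitrogen double bond becomes a single bond; the other members are steps that start from two molecules, taken from a public data set and computed anew, that share this pattern. The sorting looks at the changing bonds and at which of them share an atom, at nothing beyond in the molecules; the members hold up to 9 non-hydrogen atoms.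

Now take the two molecules and look at what each brings. One is a chain of four heavy atoms with a hydroxyl group on its end: N2, carrying one hydrogen, is double-bonded to C5; C5 is single-bonded to C1; C1 is double-bonded to C3, and C3 carries the hydroxyl group. You have an imine at one end and an enol at the other. The other molecule is propene, and C4 is its middle carbon, carrying H4, a methyl group and a methylene end. What has to happen between them? C3-C4 forms, joining the two molecules, and C4-H4 breaks, with H4 landing on N2, where N2-H4 forms. Along the chain, N2-C5 drops to a single bond, C1-C5 rises to a double bond and C3-C1 drops to a single bond. What do the reacting atoms make at the saddle point? They form a ring of six atoms: C3, C4, H4, N2, C5 and C1. And what is new in the product? C3 now bears C4 beside its hydroxyl group, C4 bears C3 where H4 stood, and N2 is an amino group with two hydrogens.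

The geometries come from B3LYP-D3(BJ)/def2-SVP; the barriers, electronic energies in the gas phase, count from the separated molecules. From B3LYP-D3(BJ)/def2-SVP to ωB97M-V/def2-TZVP this step's barrier goes from 31.7 kcal/mol to 38.8 kcal/mol: by +7.1 kcal/mol. The class's own record, 51 steps computed alike: a median move of +7.4 kcal/mol, eight of ten from +6.2 kcal/mol to +9.9 kcal/mol: this step lies inside that span. What carries over to a next step computed alike is the barrier at B3LYP-D3(BJ)/def2-SVP plus the class's median, with an allowance of 2.5 kcal/mol, as an estimate of the barrier at ωB97M-V/def2-TZVP: the sum lay that near in eight of ten or more of the steps counted. Left as it stands, this step's 31.7 kcal/mol at B3LYP-D3(BJ)/def2-SVP lies 7.1 kcal/mol from its barrier at ωB97M-V/def2-TZVP; with the median added the sum reads 39.1 kcal/mol and misses by 0.3 kcal/mol: within the allowance. This step is one of the 51 steps counted.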